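`N#Cc1cccc([C@@H:2]([CH:5]=[CH2:7])[S:9][C:8]#[N:6])c1>>N#Cc1cccc(/[CH:2]=[CH:5]/[CH2:7][N:6]=[C:8]=[S:9])c1`

`C1CCC([C@@H:2]([CH:5]=[CH2:7])[S:9][C:8]#[N:6])C1>>C1CCC(/[CH:2]=[CH:5]/[CH2:7][N:6]=[C:8]=[S:9])C1`

Each of the two reactions drawn here, read from left to right, is a [3,3]-sigmatropic rearrangement of an allylic cyanate or thiocyanate to an isocyanate or isothiocyanate.

In both reactions the reacting atoms are the same six, and they carry the same labels. Each reactant is a secondary allylic thiocyanate. Its stereocentre C2 carries one hydrogen, a vinyl group made up of C5 and C7, and the sulfur atom S9; S9 is joined to C8, and C8 is triply bonded to N6. In each reaction N6-C7 forms and S9-C2 breaks, and at the transition state the reacting atoms form a ring of six atoms. C2-C5 rises to a double bond, C5-C7 drops to a single bond, C8-S9 rises to a double bond, and the triple bond N6-C8 becomes a double bond. The one group that is changed is the remaining substituent on C2, and it sits directly on this atom that loses a bond. The 3-cyanophenyl member has a benzene ring there, joined through one ring carbon, with a cyano group meta to that carbon. The cyclopentyl member has a saturated ring of five carbons, joined through one of them. Each product is a primary allylic isothiocyanate, with the double bond between C2 and C5 drawn trans.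

No structure is optimised anew for the other kind of energy: geometries and harmonic frequencies are those of B3LYP-D3(BJ)/def2-SVP; gaps of 1.0 kcal/mol or less are left uncalled; either member's barrier starts from the reactant at its lowest located minimum; every barrier below is computed at B3LYP-D3(BJ)/def2-SVP in the gas phase; for the free energies every molecule counts as an ideal gas at 1 atm and 298.15 K.

In electronic energy one finds a barrier of 12.5 kcal/mol for the 3-cyanophenyl member and of 16.3 kcal/mol for the cyclopentyl member: the 3-cyanophenyl member has the lower barrier, by 3.8 kcal/mol.

In free energy the barrier is 13.0 kcal/mol for the 3-cyanophenyl member and 17.1 kcal/mol for the cyclopentyl member: the two lie 4.1 kcal/mol apart, and the 3-cyanophenyl member has the lower barrier.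

From electronic energy to free energy the 3-cyanophenyl member's barrier moves by +0.5 kcal/mol and the cyclopentyl member's by +0.8 kcal/mol; the gap between the two, counted as the cyclopentyl member's barrier less the 3-cyanophenyl member's, changes from +3.8 kcal/mol to +4.1 kcal/mol, by 0.3 kcal/mol.

Among 209 counted pairs that 152 reactions of the class form, 0.6 kcal/mol is the median size of a barrier's move and 0.4 kcal/mol that of a gap's; eight of ten gaps move by 1.1 kcal/mol or less; where the gap is called in electronic energy, in 143 pairs, the order holds in free energy in 127, turns in none and is too close to call in 16; the count takes in this pair too.

If a further pair of this class is in question, carry the gap over from electronic energy to free energy unchanged and allow 1.1 kcal/mol, which covers eight cases of ten; the barriers themselves move somewhat further: 0.6 kcal/mol in the median against 0.4 kcal/mol, less than twice as far; these numbers are on the change of the kind of energy alone, not on how true the harmonic treatment is.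

With 0.3 kcal/mol, the move of this pair's gap lies within the allowance of 1.1 kcal/mol; the order of the two holds, with the 3-cyanophenyl member the lower in electronic energy as in free energy.

How often such an estimate holds was counted on some computed cases of the class; for further cases it may hold less often.

Outside that comparison, on the same geometries, the more reliable ωB97M-V/def2-TZVP gives electronic barriers of 22.5 kcal/mol for the 3-cyanophenyl member and 24.8 kcal/mol for the cyclopentyl member.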